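`Fc1c(F)c(F)c([C:6]#[C:7][CH2:3][B:1]2OCCO2)c(F)c1F.[CH2:5]=[O:2]>>Fc1c(F)c(F)c([C:6](=[C:7]=[CH2:3])[CH2:5][O:2][B:1]2OCCO2)c(F)c1F`

`c1coc([C:6]#[C:7][CH2:3][B:1]2OCCO2)c1.[CH2:5]=[O:2]>>c1coc([C:6](=[C:7]=[CH2:3])[CH2:5][O:2][B:1]2OCCO2)c1`

Taken from left to right as drawn, each of the two reactions is a propargylboration of an aldehyde, in which the far end of the triple bond takes the carbonyl carbon over a ring of six.

Same in both members: one partner on the left-hand side is formaldehyde, `[CH2:5]=[O:2]`, with C5 double-bonded to O2. The other partner carries B1 in a five-membered ring with two oxygens and two carbons. In that partner a methylene carbon, C3, stands between B1 and C7, and C7 is triple-bonded to C6. The pentafluorophenyl member starts from `Fc1c(F)c(F)c(C#CCB2OCCO2)c(F)c1F`, the 2-furyl member from `C(#Cc1ccco1)CB1OCCO1`. Each right-hand side is one molecule: `C=C=C(COB1OCCO1)c1c(F)c(F)c(F)c(F)c1F` for the pentafluorophenyl member, `C=C=C(COB1OCCO1)c1ccco1` for the 2-furyl member.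

Bond changes, for both at once: C6-C5 and B1-O2 are new on the right, and C3-B1 is gone. O2-C5 drops to a single bond. C7-C3 rises to a double bond. C6-C7, triple on the left, is double on the right. So C6, C7 and C3 make up an allene ending in a methylene at C3, and C5 is now a methylene linking C6 to O2.

The one changed group is the one on C6, on both sides, and C6 is itself an atom whose bonds change. On the left C6 holds that group and C7; on the right it holds that group, C7 and C5. In the pentafluorophenyl member the group is a six-carbon ring, its five fluorines further off from C6. In the 2-furyl member it is a five-membered ring of four carbons and one oxygen, and that oxygen is bonded to the ring carbon attached to C6.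

The structures of reactants and products were optimised once, at B3LYP-D3(BJ)/def2-SVP, and both levels use them; gas phase and electronic energy are common to the four reaction energies; two reaction energies within 1.0 kcal/mol of each other are too close to call; otherwise the more negative one is named as the lower; either member's reaction energy is a difference between the separate, relaxed molecules of the two sides: right-hand side less left-hand side.

The reaction energies at B3LYP-D3(BJ)/def2-SVP are -48.7 kcal/mol (the pentafluorophenyl member) and -49.7 kcal/mol (the 2-furyl member); neither is named as the lower, since 1.0 kcal/mol is too close to call.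

The pentafluorophenyl member has a reaction energy of -45.1 kcal/mol at ωB97M-V/def2-TZVP, the 2-furyl member one of -46.7 kcal/mol, so that the 2-furyl member lies 1.6 kcal/mol lower.

Run the 2-furyl member's reaction forwards and the pentafluorophenyl member's backwards, on paper: the energy of that exchange is the 2-furyl member's reaction energy less the pentafluorophenyl member's.

From B3LYP-D3(BJ)/def2-SVP to ωB97M-V/def2-TZVP, +3.6 kcal/mol is the shift of the pentafluorophenyl member's reaction energy and +3.0 kcal/mol that of the 2-furyl member's; that takes the difference from -1.0 kcal/mol to -1.6 kcal/mol: a change of 0.6 kcal/mol.

From 41 reactions of this class 37 pairs were formed and counted: a reaction energy shifts by 3.8 kcal/mol in the median, a difference by 0.5 kcal/mol (sizes only); eight in ten differences change by 1.5 kcal/mol at most; 26 pairs can be ranked at B3LYP-D3(BJ)/def2-SVP, and at ωB97M-V/def2-TZVP the ranking is unchanged in 24, reversed in none and lost, as too close, in 2; this pair is one of the pairs counted for the class.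

In the case of one more pair from this class, the difference at B3LYP-D3(BJ)/def2-SVP is kept as the estimate at ωB97M-V/def2-TZVP, with 1.5 kcal/mol either way covering eight cases out of ten; in 24 of the 26 ranked pairs the lower member stays the same; one reaction energy alone shifts by 3.8 kcal/mol in the median, at least double the 0.5 kcal/mol of a difference; agreement between the two settings is counted; the accuracy of either level is a separate matter.

Carried over unchanged, this pair's difference would be off by 0.6 kcal/mol, within the 1.5 kcal/mol allowed; and a ranking is possible at ωB97M-V/def2-TZVP (the 2-furyl member lower) but not at B3LYP-D3(BJ)/def2-SVP.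

How often such an estimate holds was counted on some computed cases of the class; for further cases it may hold less often.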